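In `C[C:7](=[O:8])/[CH:3]=[C:2](/C(F)(F)F)[CH3:9]`, C2 bears the trifluoromethyl group and the methyl carbon C9, which holds H9. C2 is double-bonded to C3, a carbon with one hydrogen. C3 is joined to the carbonyl carbon C7, which bears a further methyl group and the carbonyl oxygen O8.

What stands on the other side? The product is `C/[C:7]([OH:8])=[CH:3]/[C:2](C(F)(F)F)=[CH2:9]`, an isomer of the reactant. Here O8 carries the former H9 as a hydroxyl group on C7, and C9 is a methylene end on C2.

As drawn, from left to right, this step is a [1,5] sigmatropic shift of hydrogen from a methyl group, cis to the carbonyl group, to the oxygen of an enone or enal, giving a dienol.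

Which bonds are new, and which are gone? The bond H9-O8 forms and the bond H9-C9 breaks. The atoms O8, C7, C3, C2 and C9 make a chain of five atoms, and H9 passes from one end of it to the other. C9 has three hydrogens on the left and two on the right; O8 has none on the left and one on the right.

What becomes of the chain as drawn? C9-C2 rises to a double bond, and C3-C7 rises to a double bond. C2-C3 drops to a single bond, and C7-O8 drops to a single bond.

A reaction energy is the difference between the reactant and the product, each at its lowest located minimum; the energies are electronic, in the gas phase; one set of geometries, optimised at B3LYP-D3(BJ)/def2-SVP, serves both levels.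

This step's reaction energy is 7.2 kcal/mol at M06-2X/def2-TZVP and 9.1 kcal/mol at ωB97M-V/def2-TZVP: the reaction energy shifts by +1.9 kcal/mol.

Within the class, over 153 counted steps, the shift has its median at +1.8 kcal/mol; +1.5 kcal/mol to +2.0 kcal/mol holds eight of ten; this step is among those counted and lies inside that span.

As to a further step of the class, the estimate of the reaction energy at ωB97M-V/def2-TZVP is the value at M06-2X/def2-TZVP plus 1.8 kcal/mol, with a margin of 0.3 kcal/mol, as far as that span reaches from the median; that margin is on the change of level alone.

Applied to this step, the rule turns 7.2 kcal/mol into 9.0 kcal/mol (plus 1.8 kcal/mol), where ωB97M-V/def2-TZVP gives 9.1 kcal/mol, a gap of 0.1 kcal/mol, inside the margin.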